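A: How high is the barrier in this step, `O(C[CH:2]=[CH2:6])c1c(C(C)(C)C)cc(c([c:1]1)C)/N=C/c1cccnc1>>c1ncccc1/C=N/c1c([c:1]2c(c(c1)C(C)(C)C)OC[C@@H:2]2[CH2:6])C`?

B: Take the structures in turn. What kind of step is it?

A: The step is a closure of a five-membered ring by an aryl radical on an allyl group.

B: Which bonds have to change?

A: One new bond forms, C2-C1. C6-C2, a double bond in the reactant, becomes a single bond, and C6 carries the radical in the product. The new ring holds C1, C2, the methylene carbon, the oxygen and the ring carbon bearing that oxygen.

B: What stands next to the reacting atoms?

A: C1 lies between the ring carbon bearing the methyl group and the ring carbon bearing the oxygen. C2 carries one hydrogen and the methylene group tied to that oxygen. The tert-butyl group stands on the other neighbour of the oxygen-bearing carbon.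

B: How far apart are C1 and C2 at the transition state, and what has become of the double bond there?

A: The optimised structure has C2-C1 at 2.35 Å at the saddle point and C6-C2 measuring 1.34 Å in the transition structure.

B: And in the structures on either side?

A: The double bond appears with C6-C2 of length 1.32 Å at the path's start. The closed ring has C2-C1 at 1.52 Å at the product end of the path beside a C6-C2 distance of 1.48 Å at the product end of the path.

B: Now the energies. What are they based on?

A: For these, gas-phase electronic energy is meant, counted from the minimum on the reactant side. The origin of both energies and geometries is a neural network potential, OrbMol v2.

B: So how high is it?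

A: The calculation yields a 1.9 kcal/mol barrier. The barrier belongs to one starting conformer.

B: And the balance of the whole step?

A: That comes to a -34.8 kcal/mol reaction energy between the path's two minima. The potential imitates ωB97M-V/def2-TZVPD.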